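Start with the reaction as drawn, `C[N:1]=[N+:2]=[N-:7].COC[C:3](C(=O)OC)=[CH2:4]>>COC[C@@:3]1(C(=O)OC)[N:1](C)[N:2]=[N:7][CH2:4]1`, and look at what sits on the reacting atoms. On the azide side, N1 carries a methyl group, while N2 and N7 carry no substituent. On the alkene side, C3 carries two groups, a methoxymethyl group and a methyl ester, and C4 is a methylene end with two hydrogens. The step drawn here, read from left to right, is a 1,3-dipolar cycloaddition of an azide to an alkene.

Now take the two molecules in turn. What is `C[N:1]=[N+:2]=[N-:7]`? It is methyl azide, a chain of three nitrogens, N1, N2 and N7, with the methyl group at the N1 end. A double bond is drawn between N1 and N2, and another between N2 and N7; N2 has a formal plus charge and N7 a formal minus charge. And `[CH2:4]=[C:3](COC)C(=O)OC`? Its double bond joins C3 to C4. The carbonyl carbon of the ester is bonded directly to C3, and the methoxymethyl group is joined to C3 through its methylene carbon.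

Which bonds must form? Two: N1-C3 and N7-C4. The nitrogen that bears the methyl group bonds to the carbon with two substituents, and N7 bonds to the methylene carbon. What happens to the drawn double bonds? N1-N2 drops to a single bond, and C3-C4 drops to a single bond.

The product, `COC[C@:3]1(C(=O)OC)[CH2:4][N:7]=[N:2][N:1]1C`, has a new ring of five atoms, with a double bond between N2 and N7 and formal charges on neither atom. C3 now bears the ester, the methoxymethyl group, N1 and C4, and is drawn with one configuration. N1 bears its methyl group, N2 and C3, and C4 bears N7, C3 and two hydrogens.

In this class two molecules meet at the saddle point; level, geometries and harmonic frequencies: B3LYP-D3(BJ)/def2-SVP; ideal gases, 298.15 K, 1 atm each; barriers count from the separated molecules. Added here are the changes in zero-point energy and thermal enthalpy and the entropy term, which is minus the temperature times the change in entropy. 10.0 kcal/mol in electronic energy, 24.5 kcal/mol in free energy: a correction of +14.5 kcal/mol. The entropy term alone comes to +13.9 kcal/mol: at the saddle point two molecules move as one unit, and free motion has turned into vibration. Over 470 counted reactions of the class: a median of +13.9 kcal/mol, +12.9 kcal/mol to +15.1 kcal/mol for four in five; here it lies inside that range. Among these reactions a correction of +13.9 kcal/mol brought the electronic barrier to the one in free energy, within a margin of 1.2 kcal/mol, in at least four cases in five. For this reaction the sum is 23.9 kcal/mol, the computed barrier 24.5 kcal/mol: a gap of 0.6 kcal/mol, inside the margin.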